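`C[Si](C)(C)[C:6]#[CH:2].C[S:5][OH:4]`

Let us start with what stands on the board. The alkyne carries a trimethylsilyl group on C6, and C2 at the other end bears its own hydrogen. The partner has a methyl group on S5, and S5 is joined to O4, which holds H4. The reaction as drawn is `C[Si](C)(C)[C:6]#[CH:2].C[S:5][OH:4]>>C[Si](C)(C)[C:6](=[CH2:2])[S@:5](C)=[O:4]`. As drawn, from left to right, this step is a syn addition of a sulfenic acid to an alkyne over five centres, giving the vinyl sulfoxide.

Let us read the two sides against each other. Two bonds form, C2-H4 and C6-S5, and O4-H4 breaks. On the right, C6 carries both the trimethylsilyl group and S5, while S5 keeps its methyl group and stays joined to O4. C2 has become a methylene end that holds the former H4. The left side holds two molecules, and the right side holds one.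

Now our questions. How high is the saddle point that links these structures? From which starting point do we count it? And what becomes of the number when we change the energy method on the same geometries?

Before any number, we agree on our ground. The setting, unless another is named: electronic energy, ωB97M-V/def2-TZVP//B3LYP-D3(BJ)/def2-SVP, the gas phase, with a barrier measured from the separated molecules. For this step, the calculation finds a barrier that comes to 14.6 kcal/mol in electronic energy above the separated molecules at ωB97M-V/def2-TZVP//B3LYP-D3(BJ)/def2-SVP in the gas phase.

Now the starting point. The two partners also form a complex, and that minimum is a zero of its own. We move our zero there, and the same saddle point has a barrier that comes to 21.7 kcal/mol in electronic energy above the complex of the two partners at ωB97M-V/def2-TZVP//B3LYP-D3(BJ)/def2-SVP in the gas phase. How far apart do the two zeros lie at the level of the geometries? Counted from the complex of the two partners the barrier in electronic energy at B3LYP-D3(BJ)/def2-SVP in the gas phase is 11.1 kcal/mol higher than counted from the separated molecules. The depth of the complex is no sharp number here: in a double-zeta basis close partners borrow each other's basis functions, and that lowers both the complex and the transition state by a few kcal/mol against the separated molecules.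

That deals with the zero. Next we hold the structures still and change only the energy method. With the saddle point and the minima on both sides kept as optimised at B3LYP-D3(BJ)/def2-SVP, the barrier in electronic energy above the separated molecules in the gas phase comes to 6.7 kcal/mol at B3LYP-D3(BJ)/def2-SVP, 4.9 kcal/mol at PBE0-D3(BJ)/def2-SVP, 14.1 kcal/mol at ωB97X-D/def2-TZVP and 14.6 kcal/mol at ωB97M-V/def2-TZVP. We write the shifts against the geometry's own level beside them. Going from B3LYP-D3(BJ)/def2-SVP to PBE0-D3(BJ)/def2-SVP//B3LYP-D3(BJ)/def2-SVP, in electronic energy in the gas phase, lowers the barrier, counted from the separated molecules, by 1.8 kcal/mol. On the other side of the board, going from B3LYP-D3(BJ)/def2-SVP to ωB97X-D/def2-TZVP//B3LYP-D3(BJ)/def2-SVP, in electronic energy in the gas phase, raises the barrier, counted from the separated molecules, by 7.4 kcal/mol.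

Where does the step lead? We find a reaction energy of -17.6 kcal/mol in electronic energy between the minima at the two ends of the path at ωB97M-V/def2-TZVP//B3LYP-D3(BJ)/def2-SVP in the gas phase. The step shows a reaction energy of -10.5 kcal/mol in electronic energy between the minima at the two ends of the path at B3LYP-D3(BJ)/def2-SVP in the gas phase.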